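What has to be made and broken here, and where in the molecule? The labels tell once the step is written out: `O=C([C@@H]1C[C@@H:6]2[N:7]=[N:5][C@H:4]1[CH:8]=[N:2]2)C(F)(F)F>>O=C([C@@H]1C[CH:6]=[N:2][CH:8]=[CH:4]1)C(F)(F)F.[N:5]#[N:7]`. C4-N5 and N7-C6 break, and nothing new joins two atoms that were apart. In `O=C([C@@H]1C[C@H:6]2[N:2]=[CH:8][C@@H:4]1[N:5]=[N:7]2)C(F)(F)F`, C4 and C6 are bridgeheads joined by three two-atom bridges: one through N5 and N7, one through C8 and N2, and the third through a methylene and the carbon that bears the trifluoroacetyl group. In the same step, N5-N7 leaves as the triple bond of dinitrogen, C4-C8 rises to a double bond, C6-N2 rises to a double bond and N2-C8 drops to a single bond, which leaves a six-membered ring. The step drawn here, read from left to right, is a retro-Diels-Alder loss of dinitrogen from the bicyclic adduct of an azine and an alkene.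

What must be settled before any barrier is quoted? A barrier belongs to a level. The saddle point and the minima on both sides were optimised at B3LYP-D3(BJ)/def2-SVP, and every other level here is a single point on those geometries. Read every energy as electronic energy at B3LYP-D3(BJ)/def2-SVP in the gas phase unless the sentence names something else, and every barrier as measured from the minimum at the reactant end of the path. Two questions stand open. What does each change of level do to the barrier for losing dinitrogen? And how high is that barrier at each level?

Start with what the dispersion term contributes. At B3LYP-D3(BJ)/def2-SVP, in electronic energy, the D3(BJ) dispersion term moves the barrier, counted from the minimum at the reactant end of the path, by 0.1 kcal/mol, which counts as about the same. Now the step to a level that differs in functional and in basis set. In electronic energy in the gas phase, the change from B3LYP-D3(BJ)/def2-SVP to ωB97X-D/6-311+G(d,p)//B3LYP-D3(BJ)/def2-SVP raises the barrier, counted from the minimum at the reactant end of the path, by 3.8 kcal/mol.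

A shift gives a difference; the height itself is still to come. With the saddle point and the minima on both sides kept as optimised at B3LYP-D3(BJ)/def2-SVP, the barrier in electronic energy above the minimum at the reactant end of the path in the gas phase comes to 7.4 kcal/mol at B3LYP-D3(BJ)/def2-SVP, 7.3 kcal/mol at B3LYP/def2-SVP and 11.2 kcal/mol at ωB97X-D/6-311+G(d,p).

One more thing has to be known: where the other end of the path lies, with `O=C([C@H]1C=CN=CC1)C(F)(F)F` and dinitrogen formed. The geometry's own level returns a reaction energy of -34.9 kcal/mol between the minima at the two ends of the path, in electronic energy at B3LYP-D3(BJ)/def2-SVP in the gas phase. The next level in the same order brings a reaction energy of -36.8 kcal/mol between the minima at the two ends of the path, in electronic energy at B3LYP/def2-SVP//B3LYP-D3(BJ)/def2-SVP in the gas phase. For the third level the calculation has a reaction energy of -35.7 kcal/mol between the minima at the two ends of the path, in electronic energy at ωB97X-D/6-311+G(d,p)//B3LYP-D3(BJ)/def2-SVP in the gas phase.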